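What barrier does the step `N#CC[C:6]#[N+:3][S-:1].O=C/[CH:2]=[CH:9]/c1ccco1>>N#CC[C:6]1=[N:3][S:1][C@@H:9](c2ccco2)[C@@H:2]1C=O` have in two kinds of calculation on one set of geometries, and what does that leave to allow for on a next step of its class?

As drawn, from left to right, this step is a 1,3-dipolar cycloaddition of a nitrile sulfide to an alkene.

The answer starts from the groups on the reacting atoms. In the nitrile sulfide `N#CC[C:6]#[N+:3][S-:1]`, C6 carries a cyanomethyl group: a methylene carbon joined to C6, with a cyano group on that methylene. C6 is triply bonded to N3, which has a formal positive charge, and N3 bears the terminal S1, which has a formal negative charge. The alkene `O=C/[CH:2]=[CH:9]/c1ccco1` has one hydrogen on each of its two carbons. C2 carries a formyl group and C9 a furan ring, joined through the ring carbon next to the ring oxygen, and these two groups are drawn trans across the double bond.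

The two ends of the nitrile sulfide meet the two alkene carbons: C6 pairs with C2, the carbon with the formyl group, and S1 pairs with C9, the carbon with the furan ring. Two bonds form, C6-C2 and S1-C9. C6-N3 drops to a double bond, and C2-C9 drops to a single bond. The cyano group, the formyl group and the furan ring keep their bonds as drawn.

New in the product `N#CC[C:6]1=[N:3][S:1][C@@H:9](c2ccco2)[C@@H:2]1C=O` is a five-membered ring of C6, N3, S1, C9 and C2, which carries no formal charges. C6 bears the cyanomethyl group, C2 the formyl group and a hydrogen, C9 the furan ring and a hydrogen, and C2 and C9 are stereocentres as drawn.

Gas phase, electronic energies, barriers from the complex of the two partners; the geometries come from B3LYP-D3(BJ)/def2-SVP. From the separated molecules this step's barrier at B3LYP-D3(BJ)/def2-SVP reads -4.2 kcal/mol: the minus sign means that the saddle point lies below them; they first bind to a complex 13.3 kcal/mol below them, and from that complex the barriers here are counted. The depth of the complex is no sharp number here: in a double-zeta basis close partners borrow each other's basis functions, and that lowers both the complex and the transition state by a few kcal/mol against the separated molecules. At B3LYP-D3(BJ)/def2-SVP this step's barrier is 9.1 kcal/mol, at ωB97M-V/def2-TZVP 11.1 kcal/mol: a move by +2.0 kcal/mol. The 667 steps of its class computed alike show +2.8 kcal/mol in the median for that change, eight of ten between +1.7 kcal/mol and +4.0 kcal/mol: this step lies inside that span. In eight of ten or more of these steps the class's median, added to the barrier at B3LYP-D3(BJ)/def2-SVP, gave the barrier at ωB97M-V/def2-TZVP to within 1.2 kcal/mol: on a next step of the class computed alike allow for that much. This step's own sum, 11.9 kcal/mol, misses its barrier at ωB97M-V/def2-TZVP by 0.8 kcal/mol: within the allowance; with nothing added the two barriers lie 2.0 kcal/mol apart; this step is itself among the 667 steps counted.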